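The forecaster could see the structures, the bonds that change, the level and the medium. It could see no number of the calculation. I start where it started, with the drawing: `CC(=O)[C:3]#[N+:2][S-:4].CC[C:5]#[C:1]C(=O)OC>>CC[c:5]1[c:3](C(C)=O)[n:2][s:4][c:1]1C(=O)OC`.

The step drawn here, read from left to right, is a 1,3-dipolar cycloaddition of a nitrile sulfide to an alkyne.

Partner A is `CC(=O)[C:3]#[N+:2][S-:4]`, which bears N2, C3 and S4, and partner B is `CC[C:5]#[C:1]C(=O)OC`, which bears C1 and C5.

I read the atoms one at a time. In partner A, N2 stands between C3 and S4. C3 carries the acetyl group. In partner B, C1 carries the ester group and C5 carries the ethyl group. C3-C5 forms. S4-C1 forms. No bond is marked as breaking. C3-N2 and C5-C1 are both triple bonds as drawn, and both stand in the ring at the end. The product is a five-membered ring. N2 and S4 are bonded to each other in it.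

Now the forecaster's line of thought. The forecaster reasoned that both partners were electron-poor. That should weaken the frontier-orbital match and raise the barrier. The forecaster thought that nitrile sulfides were inherently reactive. It reasoned that the product ring would give a strong push. The forecaster concluded that these pulls would settle at one figure, counted from the complex of the two partners.

Then the geometry. The forecaster expected both forming bonds to remain long against the product. The forecaster pictured sulfur as large, with a long bond to carbon. S4-C1 should therefore stay at a considerable distance while still interacting, and C3-C5 should be the shorter of the pair. The transition state should come early on the path.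

I keep those expectations where they are and go to the calculation. I take the items in a fixed sequence: the mode, the lengths, the height, the orbitals, the progress of the bonds.

The saddle point has a single imaginary frequency of 241i cm-1. C3-C5 makes up 68% of the stretching of the two forming bonds in the imaginary mode, and S4-C1 makes up 32% of the stretching of the two forming bonds in the imaginary mode.

The carbon-carbon bond comes next. The optimised structure has C3-C5 at 2.50 Å at the transition state. The forecast of 2.25 Å for C3-C5 is 0.25 Å shorter than the calculated value. Beside that I write down C3-C5 at 1.45 Å at the product end of the path.

Now the sulfur-carbon bond. Here I find S4-C1 at 2.67 Å at the transition state. The forecast of 2.50 Å for S4-C1 is 0.17 Å shorter than the calculated value. For comparison I note S4-C1 at 1.74 Å at the product end of the path.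

Next, the height of the climb. Barriers are counted from the complex of the two partners; unless something else is named they are given in electronic energy, in the gas phase, at ωB97M-V/def2-TZVP//B3LYP-D3(BJ)/def2-SVP. With the saddle point and the minima on both sides kept as optimised at B3LYP-D3(BJ)/def2-SVP, the barrier in electronic energy above the complex of the two partners in the gas phase comes to 16.3 kcal/mol at B3LYP-D3(BJ)/def2-SVP, 15.3 kcal/mol at B3LYP/6-31G(d), 18.1 kcal/mol at M06-2X/def2-TZVP, 14.9 kcal/mol at PBE0-D3(BJ)/def2-SVP and 17.3 kcal/mol at ωB97M-V/def2-TZVP. The blind forecast of 15.0 kcal/mol for the barrier in electronic energy above the complex of the two partners at ωB97M-V/def2-TZVP//B3LYP-D3(BJ)/def2-SVP in the gas phase lies 2.3 kcal/mol under the calculated value.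

I move on to the whole step. For it I write down a -85.6 kcal/mol reaction energy in electronic energy between the minima at the two ends of the path at ωB97M-V/def2-TZVP//B3LYP-D3(BJ)/def2-SVP in the gas phase.

Then a surrounding medium comes in. Going from the gas phase to the SMD (solvation model based on density) continuum model of toluene at B3LYP-D3(BJ)/def2-SVP, in electronic energy, raises the barrier, counted from the separated molecules, by 3.5 kcal/mol. Going from the gas phase to the SMD (solvation model based on density) continuum model of acetonitrile at B3LYP-D3(BJ)/def2-SVP, in electronic energy, raises the barrier, counted from the separated molecules, by 4.5 kcal/mol.

Now the frontier orbitals. Partner A has the HOMO of partner A at -6.5 eV at B3LYP-D3(BJ)/def2-SVP and the LUMO of partner A at -2.7 eV at B3LYP-D3(BJ)/def2-SVP. Partner B has the HOMO of partner B at -7.4 eV at B3LYP-D3(BJ)/def2-SVP and the LUMO of partner B at -1.0 eV at B3LYP-D3(BJ)/def2-SVP. The gap from the HOMO of partner A to the LUMO of partner B at B3LYP-D3(BJ)/def2-SVP, 5.5 eV, is larger than the gap from the HOMO of partner B to the LUMO of partner A at B3LYP-D3(BJ)/def2-SVP, 4.6 eV.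

One question remains: how far have the bonds come at the saddle point? By bond order is meant the Wiberg bond order in the IAO basis, by charge the IAO charge, at B3LYP-D3(BJ)/def2-SVP. I put the two forming bonds side by side. The bond order of C3-C5 at the transition state, 0.17, and that of S4-C1, 0.18, are about the same. The triple bonds of the partners show a C3-N2 bond order of 2.14 at the transition state and a C5-C1 bond order of 2.53. Now the same question as a share of the whole change. C3-C5 stands at 14% of its change in bond order, and S4-C1 stands at 16% of its change in bond order. The two forming bonds have made 15% of their change in bond order on average. S4-C1 and C3-C5 are about equally far along at the transition state. Along the path the bonds change in one stage. The blind forecast that the transition state would be early holds: this is an early transition state.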